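`O=[S:10]1(=O)[CH2:3][CH:7]=[CH:8][C:9](c2cccc(Cl)c2)=[CH:4][CH2:6]1`

The sulfur atom S10 in the reaction `O=[S:10]1(=O)[CH2:3][CH:7]=[CH:8][C:9](c2cccc(Cl)c2)=[CH:4][CH2:6]1>>O=[S:10]=O.Clc1cccc(/[C:9](=[CH:8]/[CH:7]=[CH2:3])[CH:4]=[CH2:6])c1` carries two oxo oxygens and stands in a seven-membered ring between two methylene carbons, C3 and C6.

The step drawn here, read from left to right, is a cheletropic loss of sulfur dioxide from a 2,7-dihydrothiepine 1,1-dioxide to a hexa-1,3,5-triene whose middle double bond is cis along the chain.

S10 binds only C3, C6 and its two oxygens. Each methylene carbon bears two hydrogens and has one further neighbour in the ring: C7 next to C3, and C4 next to C6. Both neighbours are alkene carbons with one hydrogen each, which makes C3 and C6 allylic positions. C7 is double-bonded to C8, and C4 is double-bonded to C9. A single bond joins C8 to C9, and the two ring alkenes are conjugated through it. C9 is the one ring carbon that carries a substituent, a phenyl ring with a chlorine at its meta position, and C6 stands two bonds away from that carbon.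

Two bonds break, C3-S10 and C6-S10, and S10 leaves with both oxygens as sulfur dioxide, `O=S=O`. C3-C7, C4-C6 and C8-C9 each rise to a double bond, and C7-C8 and C9-C4 each drop to a single bond. In the organic product, `[CH2:3]=[CH:7]/[CH:8]=[C:9](\[CH:4]=[CH2:6])c1cccc(Cl)c1`, the seven-membered ring is gone, and C3 and C6 are the terminal methylene ends of an open chain of six carbons.

Both barriers are electronic energies in the gas phase, counted from the reactant at its lowest located minimum, on geometries from B3LYP-D3(BJ)/def2-SVP. At B3LYP-D3(BJ)/def2-SVP this step's barrier is 20.1 kcal/mol, at ωB97M-V/def2-TZVP 37.3 kcal/mol: a move by +17.2 kcal/mol. The 137 steps of its class computed alike show +16.9 kcal/mol in the median for that change, eight of ten between +16.2 kcal/mol and +17.3 kcal/mol: this step lies inside that span. For a next step computed alike, put the ωB97M-V/def2-TZVP barrier at the B3LYP-D3(BJ)/def2-SVP barrier plus the class's median, allowance 0.7 kcal/mol: it held in eight of ten or more of these steps. 17.2 kcal/mol is this step's miss with nothing added, 0.3 kcal/mol its miss with the median added (20.1 kcal/mol gives 37.0 kcal/mol, against 37.3 kcal/mol at ωB97M-V/def2-TZVP); the second is within the allowance. This step belongs to the 137 steps counted.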